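A forecaster looking at this step had the drawn structures and the list of bonds that change, and it had no energy or distance from the calculation. The step as drawn is `CC(C)[NH+:1](C(C)C)[BH3-:7].O=[C:2]=[O:6]>>CC(C)[N:1](C(C)C)[BH2:7].O=[CH:2][OH:6]`.

The step drawn here, read from left to right, is a transfer of two hydrogens from an amine borane to carbon dioxide. Partner A is `[BH3-:7][NH+:1](C(C)C)C(C)C`, which bears N1, H1, H7 and B7, and partner B is `O=[C:2]=[O:6]`, which bears C2 and O6.

In partner A, N1 carries two isopropyl groups, H1 and B7, and B7 carries H7 and two other hydrogens. In partner B, C2 stands in the middle with O6 on one side. Two bonds break, H1-N1 and B7-H7, and two form, H1-O6 and H7-C2. So H1 moves from N1 to O6, H7 moves from B7 to C2, and C2-O6 drops to a single bond.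

The forecaster pictured H7 leaving B7 as a hydride and H1 leaving N1 as a proton. It thought the two isopropyl groups on N1 would make the hydride readier to leave and the proton less ready to go. The forecaster reasoned that carbon dioxide would take a hydride poorly because its carbon would have to bend before the proton arrived. From these arguments the forecaster inferred a figure for the barrier above the complex of the two partners. The forecaster pictured B7-H7 stretched but unbroken at the transition state and H7-C2 still longer than a finished bond. It expected the hydride to sit about midway between boron and carbon with the proton less advanced, and it concluded that the transition state should be central.

Now the calculation, starting with the energy. Unless something else is named, an energy here is an electronic energy at ωB97M-V/def2-TZVP on geometries from B3LYP-D3(BJ)/def2-SVP in the gas phase, and a barrier is counted from the complex of the two partners. What does it cost to bring the two partners to the saddle point, and what comes back? The 46.6 kcal/mol of electronic energy to distort partner A, the 42.8 kcal/mol of electronic energy to distort partner B and the electronic interaction energy of -74.8 kcal/mol between them add up to the barrier of 14.6 kcal/mol in electronic energy above the separated molecules at B3LYP-D3(BJ)/def2-SVP in the gas phase. The step itself comes out with a barrier of 27.8 kcal/mol in electronic energy above the complex of the two partners at ωB97M-V/def2-TZVP//B3LYP-D3(BJ)/def2-SVP in the gas phase. The blind forecast of 29.0 kcal/mol for the barrier in electronic energy above the complex of the two partners at ωB97M-V/def2-TZVP//B3LYP-D3(BJ)/def2-SVP in the gas phase was 1.2 kcal/mol too high, which counts as a hit. Beyond the saddle point comes a reaction energy of 4.8 kcal/mol in electronic energy between the minima at the two ends of the path at ωB97M-V/def2-TZVP//B3LYP-D3(BJ)/def2-SVP in the gas phase.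

What about the geometry around H7? On the boron side the path goes from a B7-H7 distance of 1.23 Å at the reactant end of the path to a B7-H7 distance of 1.58 Å at the transition state. The forecast of 1.38 Å for B7-H7 was 0.20 Å too short. On the carbon side the path ends with an H7-C2 distance of 1.12 Å at the product end of the path, and the saddle point has an H7-C2 distance of 1.22 Å at the transition state. The forecast of 1.45 Å for H7-C2 was 0.23 Å too long. Around H1, the optimised saddle point has an H1-N1 distance of 1.24 Å and an H1-O6 distance of 1.26 Å.

Which atoms move in the motion across the saddle point? The structure has a single imaginary frequency of 1122i cm-1. Of the stretching of the four forming and breaking bonds in the imaginary mode, H1-O6 makes up 46%. For the bond to N1, of the stretching of the four forming and breaking bonds in the imaginary mode, H1-N1 makes up 45%. The two bonds to H7 share the remainder: of the stretching of the four forming and breaking bonds in the imaginary mode, H7-C2 makes up 4%, and of the stretching of the four forming and breaking bonds in the imaginary mode, B7-H7 makes up 5%.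

Next come the electrons. The charges are IAO charges and the bond orders are of Wiberg's kind, in the IAO basis, at B3LYP-D3(BJ)/def2-SVP. The atoms at the two ends of the path of H7 start with a charge of -0.37 e on B7 at the reactant end of the path and a charge of 0.70 e on C2. The saddle point brings a charge of -0.08 e on B7 at the transition state and a charge of 0.49 e on C2. The two bonds between heavy atoms stand at a C2-O6 bond order of 1.36 and a B7-N1 bond order of 0.99.

How far has each bond come? The bond order of H1-O6 at the transition state, 0.40, is smaller than that of H7-C2, 0.63, and the bond order of H1-N1 at the transition state, 0.46, is larger than that of B7-H7, 0.29. H7-C2 has covered 70% of the way to its product bond order at the transition state, and B7-H7 has covered 70% of the way to its product bond order. On the other hydrogen, H1-O6 has covered 48% of the way to its product bond order, and H1-N1 has covered 48% of the way to its product bond order. Along the path the bonds change in one stage, with a synchronicity of 0.87 at the transition state. On average the four forming and breaking bonds stand at 59% of their change in bond order at the transition state. The blind forecast that the transition state would be central holds: the saddle point is central.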